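`Cc1ccc([C:2]#[N+:1][CH-:7][C:5](C)=[CH2:6])cc1>>Cc1ccc([C:2]2=[N:1][CH:7]=[C:5](C)[CH2:6]2)cc1`

`COC(=O)c1ccc([C:2]#[N+:1][CH-:7][C:5](C)=[CH2:6])cc1>>COC(=O)c1ccc([C:2]2=[N:1][CH:7]=[C:5](C)[CH2:6]2)cc1`

The pair shown is made of two reactions of a single class: from left to right as drawn, a 1,5-electrocyclisation of a C-vinyl nitrile ylide each time.

The single change between the two reactions is one group on the benzene ring: a methyl group in the 4-methylphenyl member, a methoxycarbonyl group in the 4-(methoxycarbonyl)phenyl member. The left-hand side of each reaction is an open chain. The benzene ring is bonded to C2, and C2 is triply bonded to N1, which bears a positive formal charge. N1 is bonded to C7, which bears one hydrogen and a negative formal charge. C7 is bonded to C5, which carries a methyl group and a double bond to the terminal methylene carbon C6. The right-hand side of each reaction is a five-membered ring of C2, N1, C7, C5 and C6, with no formal charges. In both members C2-C6 is the new bond, and it closes this ring. C7-C5 rises to a double bond, and the double bond of C5-C6 is gone: C5-C6 drops to a single bond. C2-N1 is drawn as a triple bond on the left-hand side and as a double bond on the right-hand side. On both sides the changed group stands on the ring carbon para to the one bonded to C2. It is further off from the atoms whose bonds change, with the whole benzene ring between it and C2.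

For both members the reaction energy is taken between the reactant and the product, each at its lowest located minimum, right-hand side less left-hand side; the four reaction energies are electronic energies, computed for the gas phase; lower means more negative or less positive, and a lower member is named only where the two differ by more than 1.0 kcal/mol; the four numbers rest on the structures optimised at B3LYP-D3(BJ)/def2-SVP. The 4-methylphenyl member has a reaction energy of -41.1 kcal/mol at B3LYP/def2-SVP, the 4-(methoxycarbonyl)phenyl member one of -42.3 kcal/mol: a difference of 1.2 kcal/mol, and the 4-(methoxycarbonyl)phenyl member lies lower. At B3LYP-D3(BJ)/def2-SVP, -42.2 kcal/mol is computed as the reaction energy of the 4-methylphenyl member, -43.3 kcal/mol as that of the 4-(methoxycarbonyl)phenyl member: the 4-(methoxycarbonyl)phenyl member is lower in reaction energy by 1.1 kcal/mol. Subtracting the 4-methylphenyl member's reaction energy from the 4-(methoxycarbonyl)phenyl member's gives the energy of a formal exchange: the 4-(methoxycarbonyl)phenyl member's reaction forwards, the 4-methylphenyl member's backwards. The shifts from B3LYP/def2-SVP to B3LYP-D3(BJ)/def2-SVP are -1.1 kcal/mol (the 4-methylphenyl member) and -1.0 kcal/mol (the 4-(methoxycarbonyl)phenyl member): the difference goes from -1.2 kcal/mol to -1.1 kcal/mol, a change of 0.1 kcal/mol. From 98 reactions of this class 112 pairs were formed and counted: a pair's difference changes by a median of 0.5 kcal/mol, against 0.9 kcal/mol for a reaction energy alone, both as sizes; in eight pairs out of ten the change is 1.0 kcal/mol or less; of 85 pairs with a lower member at B3LYP/def2-SVP, that member is still the lower at B3LYP-D3(BJ)/def2-SVP in 77, the other one in none, and the call is too close in 8; this pair is part of that count. Given a further pair from this class, the difference at B3LYP/def2-SVP is kept as the estimate at B3LYP-D3(BJ)/def2-SVP, with 1.0 kcal/mol either way covering eight cases out of ten; the ranking is kept in 77 of 85 ranked pairs; one reaction energy alone shifts by 0.9 kcal/mol in the median, more than the 0.5 kcal/mol of a difference but short of double; whether either level is right in itself, these counts do not say. This pair: a change of 0.1 kcal/mol in the difference, within the 1.0 kcal/mol that covers eight pairs in ten; and the 4-(methoxycarbonyl)phenyl member keeps the lower reaction energy from B3LYP/def2-SVP to B3LYP-D3(BJ)/def2-SVP.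

How often such an estimate holds was counted on some computed cases of the class; for further cases it may hold less often.

The reaction energies are better taken from ωB97M-V/def2-TZVP, which on the same geometries gives -49.8 kcal/mol for the 4-methylphenyl member and -51.0 kcal/mol for the 4-(methoxycarbonyl)phenyl member.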